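The drawn structures are two tetrazoles, `CC(C)(C)[n:8]1[n:4][cH:6][n:7][n:5]1` and `FC(F)[n:8]1[n:4][cH:6][n:7][n:5]1`. Each is a five-membered ring of four nitrogens and one carbon: N8, N4, C6, N7 and N5 in turn, with N5 bonded back to N8. The two differ in one group, and that group stands on N8: a tert-butyl group in one member, a difluoromethyl group in the other. The reaction of the tert-butyl member is drawn as `CC(C)(C)[n:8]1[n:4][cH:6][n:7][n:5]1>>CC(C)(C)[N-:8][N+:4]#[CH:6].[N:7]#[N:5]`, and that of the difluoromethyl member as `FC(F)[n:8]1[n:4][cH:6][n:7][n:5]1>>FC(F)[N-:8][N+:4]#[CH:6].[N:7]#[N:5]`. C6-N7 breaks and N8-N5 breaks. N7 and N5 leave as dinitrogen, and N8, N4 and C6 remain as a chain carrying the varied group. The varied group sits on an atom that loses a bond. What would a group in that position do to the barrier?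

The forecaster reasoned that N8 would gather negative charge as its bond to N5 stretched. It expected the difluoromethyl group to stabilize that charge by induction and by taking lone-pair density into its carbon-fluorine antibonding orbitals. The forecaster argued that this help would count for less in the reactant, where the lone pair of N8 would be committed to the ring. The forecaster thought a mildly electron-releasing tert-butyl group would destabilize the forming anionic nitrogen. The forecaster concluded that the difluoromethyl member would have the lower barrier, and it guessed a size for the gap between the two.

Here the level is ωB97M-V/def2-TZVP//B3LYP-D3(BJ)/def2-SVP in the gas phase, energies are told in electronic energy and a barrier is measured from the reactant at its lowest located minimum, save where something else is named. The blind forecast that the difluoromethyl member would have the lower barrier holds: the barrier in electronic energy above the reactant at its lowest located minimum at ωB97M-V/def2-TZVP//B3LYP-D3(BJ)/def2-SVP in the gas phase for the tert-butyl member, 52.2 kcal/mol, is higher than that for the difluoromethyl member, 43.4 kcal/mol. On the size of the difference, the blind forecast of 2.5 kcal/mol for the gap by which the difluoromethyl member would lie below the other, both barriers taken in electronic energy above the reactant at its lowest located minimum at ωB97M-V/def2-TZVP//B3LYP-D3(BJ)/def2-SVP in the gas phase, came out 6.3 kcal/mol too small.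

How far apart do the two barriers stand? Computed for the two members, the barrier in electronic energy above the reactant at its lowest located minimum at ωB97M-V/def2-TZVP//B3LYP-D3(BJ)/def2-SVP in the gas phase of the tert-butyl member lies 8.8 kcal/mol above that of the difluoromethyl member.

What has happened to the breaking bonds at each transition state? The varied group stands on N8. The bond to ask about is N8-N5, and then C6-N7. Bond orders are Wiberg bond orders in the IAO basis, at B3LYP-D3(BJ)/def2-SVP. For these two bonds, the two members are about the same in the mean share of their change in bond order that the two breaking bonds have made, the share of its change in bond order that C6-N7 has made, the share of its change in bond order that N8-N5 has made and the synchronicity, all at the transition state. On the position along the path, the transition state is late in both members.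

Where does the step end? Both members end at dinitrogen, `N#N`, and a chain with the group on N8: `C#[N+][N-]C(C)(C)C` for the tert-butyl member and `C#[N+][N-]C(F)F` for the difluoromethyl member. In the calculation, the reaction energy in electronic energy between the separate, relaxed molecules of the two sides at ωB97M-V/def2-TZVP//B3LYP-D3(BJ)/def2-SVP in the gas phase for the difluoromethyl member, 16.3 kcal/mol, is lower than that for the tert-butyl member, 26.4 kcal/mol.

One comparison remains, on the barriers again: the barrier in electronic energy above the reactant at its lowest located minimum at B3LYP-D3(BJ)/def2-SVP in the gas phase for the tert-butyl member, 45.5 kcal/mol, is higher than that for the difluoromethyl member, 37.8 kcal/mol.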